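The forecaster had before it the two drawn structures, the list of bonds that change, and the level and medium of the question; it had no energy, no length and no geometry from any calculation. The reactant `C[C@]1(CC#N)[NH:4][CH2:9]1` is an aziridine. Its ring holds the nitrogen N4, the methylene carbon C9, and a quaternary carbon that bears a methyl group and a cyanomethyl group. In the product `C[C@]1(CC#N)[NH2+:4][CH-:9]1` the ring is still drawn closed, N4 carries two hydrogens and a formal positive charge, and C9 carries one hydrogen and a formal negative charge. Two bonds change. C9-H9 breaks and N4-H9 forms. C9 and N4 are neighbours in the ring, so the three reacting atoms form a ring of three atoms at the transition state.

The forecaster reasoned that a hydrogen passing between two neighbouring atoms would go through a very acute angle with poor overlap to both partners. It reasoned that the product separates charge with no medium around it, and that the cyano group would stand too remote from C9 to delocalise the negative charge. The forecaster concluded that the product should lie high above the reactant, and that the barrier should exceed that difference. The forecaster inferred that a step of this kind should have a late transition state, with H9 expected to stand closer to N4 than to C9. It reasoned that both partial bonds would stay fairly short in a bridging arrangement of three centres, and it expected the carbon-hydrogen bond to be clearly stretched.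

The geometry comes before the energy. H9 starts from a C9-H9 distance of 1.10 Å at the reactant end of the path, and its new bond ends as an N4-H9 distance of 1.02 Å at the product end of the path. Between these ends the calculation locates a saddle point with lengths of 1.18 Å for N4-H9 and 1.40 Å for C9-H9 at the transition state. As to the course of the change, along the path the bonds change in one stage.

How far has each bond gone at that point? For what follows, bond orders are Wiberg bond orders in the IAO basis and charges are IAO charges, at B3LYP-D3(BJ)/def2-SVP. The calculation gives N4-H9 with a bond order of 0.53 at the transition state and C9-H9 with a bond order of 0.38. Counted against the two ends of the path, N4-H9 has covered 58% of the way to its product bond order, and C9-H9 has covered 61% of the way to its product bond order. As an average, the two forming and breaking bonds have made 59% of their change in bond order on average.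

The drawn product puts formal charges on C9 and N4, and the computed charges can be followed on all three reacting atoms. For the carbon the calculation gives a charge of -0.17 e on C9 at the reactant end of the path and then a charge of -0.36 e on C9 at the transition state. The migrating hydrogen has a charge of 0.14 e on H9 at the reactant end of the path and a charge of 0.27 e on H9 at the transition state. The nitrogen shows a charge of -0.42 e on N4 at the reactant end of the path and a charge of -0.41 e on N4 at the transition state.

Now the energies, with the convention stated once: what follows is electronic energy at ωB97M-V/def2-TZVP on geometries from B3LYP-D3(BJ)/def2-SVP in the gas phase wherever nothing else is named, with each barrier counted from the minimum at the reactant end of the path. The two minima are separated according to the calculation by a reaction energy of 52.7 kcal/mol in electronic energy between the minima at the two ends of the path at ωB97M-V/def2-TZVP//B3LYP-D3(BJ)/def2-SVP in the gas phase. The height of the saddle point was evaluated with three functionals, and on this one geometry the barrier in electronic energy above the minimum at the reactant end of the path in the gas phase comes to 68.3 kcal/mol at B3LYP-D3(BJ)/def2-SVP, 69.4 kcal/mol at M06-2X/def2-TZVP and 67.0 kcal/mol at ωB97M-V/def2-TZVP.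

The four guesses can now be taken one at a time. On the height of the saddle point, the blind forecast of 65.0 kcal/mol for the barrier in electronic energy above the minimum at the reactant end of the path at ωB97M-V/def2-TZVP//B3LYP-D3(BJ)/def2-SVP in the gas phase came out 2.0 kcal/mol too low, which counts as a hit. On the forming bond, the blind forecast of 1.30 Å for N4-H9 at the transition state came out 0.12 Å too long, which counts as a hit. On the breaking bond, the forecast of 1.45 Å for C9-H9 came out 0.05 Å too long, which counts as a hit. On where the saddle point lies along the path, the blind forecast that the transition state would be late does not hold: the saddle point is central.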